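Groups first, straight from the drawing: `CC(=O)/[CH:8]=[N+:6](/C)[O-:9].c1cncc(C[C:1]#[CH:7])c1>>CC(=O)[C@@H:8]1[N:6](C)[O:9][CH:7]=[C:1]1Cc1cccnc1`. C8 carries an acetyl group and one hydrogen and is double-bonded to N6. N6 carries a methyl group and O9, with a formal plus on N6 and a formal minus on O9. On the other molecule, C7 is the terminal alkyne carbon with its hydrogen, and C1 carries a methylene joined to a pyridine ring.

As drawn, from left to right, this step is a 1,3-dipolar cycloaddition of a nitrone to an alkyne.

C8-C1 forms and O9-C7 forms, so C8, N6, O9, C7 and C1 close a ring of five atoms. C8-N6 drops to a single bond, and C1-C7 is the ring's double bond in the product.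

The forecaster reasoned that the acetyl group on C8 would pull electron density out of the nitrone and make the dipole more electrophilic. The forecaster thought of the pyridylmethyl group on C1 as a plain alkyl substituent. The forecaster reasoned that the barrier would be set mainly by the ring-closing geometry and the loss of the alkyne pi bond. It expected the alkyne to have to bend on the way to the saddle point. The forecaster reasoned that turning the triple bond and the nitrone double bond into two sigma bonds and a ring double bond should be exothermic, and it expected the weak nitrogen-oxygen single bond to limit the gain.

Now the numbers. Here the level is ωB97M-V/def2-TZVP//B3LYP-D3(BJ)/def2-SVP in the gas phase, energies are told in electronic energy and a barrier is measured from the separated molecules, save where something else is named.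

The calculation gives a 9.5 kcal/mol barrier at ωB97M-V/def2-TZVP//B3LYP-D3(BJ)/def2-SVP in the gas phase, in electronic energy, above the separated molecules. The blind forecast of 19.0 kcal/mol for the barrier in electronic energy above the separated molecules at ωB97M-V/def2-TZVP//B3LYP-D3(BJ)/def2-SVP in the gas phase came out 9.5 kcal/mol too high.

Next on the ladder of energies comes a 10.7 kcal/mol barrier at ωB97M-V/def2-TZVP//B3LYP-D3(BJ)/def2-SVP in the gas phase, in electronic energy with zero-point energy, above the separated molecules. Enthalpy gives a 10.2 kcal/mol barrier at ωB97M-V/def2-TZVP//B3LYP-D3(BJ)/def2-SVP in the gas phase, in enthalpy, above the separated molecules. Free energy enters with a 24.7 kcal/mol barrier at ωB97M-V/def2-TZVP//B3LYP-D3(BJ)/def2-SVP in the gas phase, in free energy (harmonic, 1 atm), above the separated molecules.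

Note for later on the next treatment: each vibration's entropy is taken to lie between that of a harmonic oscillator and that of a free rotor, the softer the vibration the closer to the rotor, while the other vibrational terms stay harmonic.

That treatment gives a 25.2 kcal/mol barrier at ωB97M-V/def2-TZVP//B3LYP-D3(BJ)/def2-SVP in the gas phase, in free energy (low modes after Grimme, 1 atm), above the separated molecules. With the standard state changed, the ladder ends on a 22.8 kcal/mol barrier at ωB97M-V/def2-TZVP//B3LYP-D3(BJ)/def2-SVP in the gas phase, in free energy (harmonic, 1 M), above the separated molecules and a 23.3 kcal/mol barrier at ωB97M-V/def2-TZVP//B3LYP-D3(BJ)/def2-SVP in the gas phase, in free energy (low modes after Grimme, 1 M), above the separated molecules.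

Turning to the level of theory, keeping the structures of the saddle point and of the minima on both sides as B3LYP-D3(BJ)/def2-SVP gave them, the barrier in electronic energy above the separated molecules in the gas phase is 4.4 kcal/mol at B3LYP-D3(BJ)/def2-SVP, 3.6 kcal/mol at B3LYP-D3(BJ)/6-31G(d), 3.2 kcal/mol at PBE0-D3(BJ)/def2-SVP and 9.5 kcal/mol at ωB97M-V/def2-TZVP. Two comparisons against the geometry's own level come next. With B3LYP-D3(BJ)/def2-SVP as the reference, B3LYP-D3(BJ)/6-31G(d)//B3LYP-D3(BJ)/def2-SVP moves the barrier, counted from the separated molecules, by no more than 0.8 kcal/mol, in electronic energy in the gas phase: the two values count as about the same. With B3LYP-D3(BJ)/def2-SVP as the reference, PBE0-D3(BJ)/def2-SVP//B3LYP-D3(BJ)/def2-SVP gives a barrier, counted from the separated molecules, that is 1.2 kcal/mol lower, in electronic energy in the gas phase.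

Where does the step lead? It ends at a -52.3 kcal/mol reaction energy at ωB97M-V/def2-TZVP//B3LYP-D3(BJ)/def2-SVP in the gas phase, in electronic energy, between the separate, relaxed molecules of the two sides. The blind forecast of -30.0 kcal/mol for the reaction energy in electronic energy between the separate, relaxed molecules of the two sides at ωB97M-V/def2-TZVP//B3LYP-D3(BJ)/def2-SVP in the gas phase came out 22.3 kcal/mol too high. The path itself has a -41.4 kcal/mol reaction energy at ωB97M-V/def2-TZVP//B3LYP-D3(BJ)/def2-SVP in the gas phase, in electronic energy, between the minima at the two ends of the path. The geometry's own level gives a -37.6 kcal/mol reaction energy at B3LYP-D3(BJ)/def2-SVP in the gas phase, in electronic energy, between the minima at the two ends of the path.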